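The bonds to be made and broken can be read from the labelled reaction: `C/[N:8]=[C:5](\C)[O:9][C:6](=O)c1ccoc1>>C[N:8]([C:5](C)=[O:9])[C:6](=O)c1ccoc1`. As drawn, from left to right, this step is a Mumm rearrangement.

Which bond is made, and which is broken? N8-C6 forms and O9-C6 breaks. C6 is the atom that changes partner: it starts on O9 and ends on N8.

What becomes of the remaining link between these atoms? Two bonds stay in place and change their drawn order. C5-O9 rises to a double bond, and C5-N8 drops to a single bond. No hydrogen atom changes place in this step.

What does the reactant carry at its reacting atoms? N8, C5, O9 and C6 lie in a chain in that sequence. N8 bears a methyl group and is double-bonded to C5. C5 bears a second methyl group and is single-bonded to O9, which links it to C6. C6 is a carbonyl carbon: it holds its own doubly bonded oxygen and a furan ring.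

What is that ring? It has five atoms, four carbons and one oxygen, and it is attached to C6 through a ring carbon that is no neighbour of the ring oxygen. The furan ring is drawn alike on both sides of the reaction.

What is new in the product? N8 now bears three carbon groups: its methyl group, C5 and C6. O9 is now the carbonyl oxygen of C5, and the product is an imide.

Geometries from B3LYP-D3(BJ)/def2-SVP; on them electronic energies in the gas phase, barriers from the reactant at its lowest located minimum. This step's barrier reads 25.9 kcal/mol at M06-2X/def2-TZVP and 23.0 kcal/mol at ωB97M-V/def2-TZVP, a move by -2.9 kcal/mol. In its class, 110 steps computed alike, the same change comes to -2.6 kcal/mol in the median and to between -2.9 kcal/mol and -2.1 kcal/mol in eight of ten: this step lies at the lower edge of that span. For a next step of this class computed alike: add the class's median to the barrier at M06-2X/def2-TZVP and allow for 0.5 kcal/mol: in eight of ten or more of these steps the sum lay that near the barrier at ωB97M-V/def2-TZVP. For this step too the sum came within the allowance: 23.3 kcal/mol, 0.3 kcal/mol from its barrier at ωB97M-V/def2-TZVP; without the median added the miss is 2.9 kcal/mol; this step is one of the 110 steps counted.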